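Let us start with the groups on the reacting atoms. In `C/[N+:6]([CH2-:5])=[CH:3]/C`, N6 carries a methyl group and a formal positive charge and is double-bonded to C3. C3 carries one methyl group and one hydrogen, while C5 is an unsubstituted methylene end with a formal negative charge. In `CCC[C:8]#[C:9]C`, C8 carries a propyl group and C9 a methyl group. Here is the whole change: `C/[N+:6]([CH2-:5])=[CH:3]/C.CCC[C:8]#[C:9]C>>CCC[C:8]1=[C:9](C)[C@H:3](C)[N:6](C)[CH2:5]1`. As drawn, from left to right, this step is a 1,3-dipolar cycloaddition of an azomethine ylide to an alkyne. Which bonds must form? C3-C9 and C5-C8 form, and the product holds a five-membered ring of N6, C3, C9, C8 and C5.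

What barrier would you forecast from the drawing alone? The forecaster reasoned that the alkyne offered no strong acceptor, so the electronic match would be only moderate. It expected a barrier near the middle of the range for such cycloadditions. For the whole step, the forecaster reasoned that neutralising the charge-separated reactant would add driving force. It expected an exothermic reaction.

So what does the calculation say? Unless something else is named, an energy here is an electronic energy at ωB97M-V/def2-TZVP on geometries from B3LYP-D3(BJ)/def2-SVP in the gas phase and a barrier is counted from the separated molecules. It arrives at a barrier that comes to 4.8 kcal/mol in electronic energy above the separated molecules at ωB97M-V/def2-TZVP//B3LYP-D3(BJ)/def2-SVP in the gas phase. The blind forecast of 13.0 kcal/mol for the barrier in electronic energy above the separated molecules at ωB97M-V/def2-TZVP//B3LYP-D3(BJ)/def2-SVP in the gas phase proved 8.2 kcal/mol too high.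

Is that the only number you can call the barrier? Take the kinds of energy one at a time, and you meet a barrier that comes to 6.6 kcal/mol in electronic energy with zero-point energy above the separated molecules at ωB97M-V/def2-TZVP//B3LYP-D3(BJ)/def2-SVP in the gas phase. What comes next? The enthalpy of activation is the heat content of the saddle point minus that of the starting molecules, with zero-point and thermal energy included. Here you find a barrier that comes to 5.8 kcal/mol in enthalpy above the separated molecules at ωB97M-V/def2-TZVP//B3LYP-D3(BJ)/def2-SVP in the gas phase. And the free energy? There you meet a barrier that comes to 20.8 kcal/mol in free energy (harmonic, 1 atm) above the separated molecules at ωB97M-V/def2-TZVP//B3LYP-D3(BJ)/def2-SVP in the gas phase. Treat the low modes differently and you read a barrier that comes to 20.6 kcal/mol in free energy (low modes after Grimme, 1 atm) above the separated molecules at ωB97M-V/def2-TZVP//B3LYP-D3(BJ)/def2-SVP in the gas phase. Change the standard state and the list continues with a barrier that comes to 18.9 kcal/mol in free energy (harmonic, 1 M) above the separated molecules at ωB97M-V/def2-TZVP//B3LYP-D3(BJ)/def2-SVP in the gas phase. With both changes you land on a barrier that comes to 18.7 kcal/mol in free energy (low modes after Grimme, 1 M) above the separated molecules at ωB97M-V/def2-TZVP//B3LYP-D3(BJ)/def2-SVP in the gas phase.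

Where does the count start? You can also begin at the complex of the two partners. That start gives a barrier that comes to 9.2 kcal/mol in electronic energy above the complex of the two partners at ωB97M-V/def2-TZVP//B3LYP-D3(BJ)/def2-SVP in the gas phase. The same start supports a barrier that comes to 13.6 kcal/mol in free energy (harmonic, 1 atm) above the complex of the two partners at ωB97M-V/def2-TZVP//B3LYP-D3(BJ)/def2-SVP in the gas phase. How far apart do the two zeros lie? Counted from the complex of the two partners the barrier in electronic energy at B3LYP-D3(BJ)/def2-SVP in the gas phase is 5.6 kcal/mol higher than counted from the separated molecules. The depth of the complex is no sharp number here: in a double-zeta basis close partners borrow each other's basis functions, and that lowers both the complex and the transition state by a few kcal/mol against the separated molecules.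

Where does the step lead? Its two path ends show a reaction energy of -78.5 kcal/mol in electronic energy between the minima at the two ends of the path at ωB97M-V/def2-TZVP//B3LYP-D3(BJ)/def2-SVP in the gas phase. The relaxed molecules show a reaction energy of -83.5 kcal/mol in electronic energy between the separate, relaxed molecules of the two sides at ωB97M-V/def2-TZVP//B3LYP-D3(BJ)/def2-SVP in the gas phase. The path also has a reaction energy of -75.1 kcal/mol in electronic energy between the minima at the two ends of the path at B3LYP-D3(BJ)/def2-SVP in the gas phase. As for the energy of the whole step, the blind forecast of -62.0 kcal/mol for the reaction energy in electronic energy between the separate, relaxed molecules of the two sides at ωB97M-V/def2-TZVP//B3LYP-D3(BJ)/def2-SVP in the gas phase proved 21.5 kcal/mol too high.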